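`Clc1ccc[n:9]c1.C[C@:5]1(C(F)(F)F)[O:7][O:4]1`

How high is the barrier of the step drawn below, and how does that number depend on the kind of energy quoted? N9 is the ring nitrogen of a pyridine and is bonded only to its two ring neighbours; one ring carbon separates it from the carbon that bears the chlorine. In the other partner, C5 sits in a three-membered ring with O4 and O7, and it also carries a methyl group and a trifluoromethyl group. O4 and O7 are bonded to each other, so the ring holds an oxygen-oxygen bond.

The step as drawn is `Clc1ccc[n:9]c1.C[C@:5]1(C(F)(F)F)[O:7][O:4]1>>Clc1ccc[n+:9]([O-:7])c1.C[C:5](C(F)(F)F)=[O:4]`. The step drawn here, read from left to right, is an oxidation of a pyridine at nitrogen to its N-oxide by a dioxirane. N9-O7 forms, O7-O4 breaks and O7-C5 breaks, while O4-C5 rises to a double bond. The product side carries formal charges, positive on N9 and negative on O7.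

The forecaster reasoned that the lone pair of N9 would attack O7 and that the ring would collapse in the same motion. It expected the trifluoromethyl group to make the dioxirane a potent oxidant. The forecaster thought that the chlorine would make N9 a somewhat weaker nucleophile and raise the barrier slightly. The forecaster argued that charge would build on the pyridine fragment in the gas phase. The forecaster judged that the weak oxygen-oxygen bond would give way to a strong carbonyl double bond and a dative nitrogen-oxygen bond. The forecaster concluded that carbonyl formation would outweigh the comparatively weak nitrogen-oxygen bond.

The height of the barrier comes first. Unless something else is named, barriers are counted from the separated molecules and given in electronic energy, in the gas phase, at ωB97M-V/def2-TZVP//B3LYP-D3(BJ)/def2-SVP. The calculation gives a barrier that comes to 14.9 kcal/mol in electronic energy above the separated molecules at ωB97M-V/def2-TZVP//B3LYP-D3(BJ)/def2-SVP in the gas phase. The blind forecast of 10.0 kcal/mol for the barrier in electronic energy above the separated molecules at ωB97M-V/def2-TZVP//B3LYP-D3(BJ)/def2-SVP in the gas phase proved 4.9 kcal/mol too low.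

Every further number belongs to the same saddle point, taken in another kind of energy. Zero-point vibration enters first, with a barrier that comes to 14.9 kcal/mol in electronic energy with zero-point energy above the separated molecules at ωB97M-V/def2-TZVP//B3LYP-D3(BJ)/def2-SVP in the gas phase. Enthalpy comes next, with a barrier that comes to 15.0 kcal/mol in enthalpy above the separated molecules at ωB97M-V/def2-TZVP//B3LYP-D3(BJ)/def2-SVP in the gas phase. Free energy then brings a barrier that comes to 27.2 kcal/mol in free energy (harmonic, 1 atm) above the separated molecules at ωB97M-V/def2-TZVP//B3LYP-D3(BJ)/def2-SVP in the gas phase.

Grimme's treatment of low modes gives each vibration an entropy between that of a harmonic oscillator and that of a free rotor, closer to the rotor the softer the vibration, while zero-point energy and enthalpy stay harmonic. That treatment yields a barrier that comes to 28.4 kcal/mol in free energy (low modes after Grimme, 1 atm) above the separated molecules at ωB97M-V/def2-TZVP//B3LYP-D3(BJ)/def2-SVP in the gas phase. The other standard state, in the harmonic treatment, shows a barrier that comes to 25.3 kcal/mol in free energy (harmonic, 1 M) above the separated molecules at ωB97M-V/def2-TZVP//B3LYP-D3(BJ)/def2-SVP in the gas phase. The low-mode treatment there shows a barrier that comes to 26.5 kcal/mol in free energy (low modes after Grimme, 1 M) above the separated molecules at ωB97M-V/def2-TZVP//B3LYP-D3(BJ)/def2-SVP in the gas phase.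

What remains is where the step leads. The path ends with a reaction energy of -32.5 kcal/mol in electronic energy between the minima at the two ends of the path at ωB97M-V/def2-TZVP//B3LYP-D3(BJ)/def2-SVP in the gas phase. The same minima carry a reaction energy of -38.4 kcal/mol in electronic energy between the minima at the two ends of the path at B3LYP-D3(BJ)/def2-SVP in the gas phase. The separate molecules give a reaction energy of -26.7 kcal/mol in electronic energy between the separate, relaxed molecules of the two sides at ωB97M-V/def2-TZVP//B3LYP-D3(BJ)/def2-SVP in the gas phase. The blind forecast of -55.0 kcal/mol for the reaction energy in electronic energy between the separate, relaxed molecules of the two sides at ωB97M-V/def2-TZVP//B3LYP-D3(BJ)/def2-SVP in the gas phase proved 28.3 kcal/mol too low.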